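`CO/[CH:8]=[CH:9]/[CH:5]=[CH2:3].CO/[CH:7]=[CH:1]/[N+](=O)[O-]`

Start with the ring in which the bonds change: at the saddle point the reacting atoms C1, C3, C5, C9, C8 and C7 form a ring of six, and its shape is endo. Where do these atoms come from? Four belong to the diene `C=C/C=C/OC`, which you read with labels as `CO/[CH:8]=[CH:9]/[CH:5]=[CH2:3]`. The other two belong to `CO/C=C/[N+](=O)[O-]`, with labels `CO/[CH:7]=[CH:1]/[N+](=O)[O-]`. C8 carries a methoxy group, C7 carries another, and C1 carries the nitro group.

Now read the product `CO[C@@H:8]1[CH:9]=[CH:5][CH2:3][C@H:1]([N+](=O)[O-])[C@H:7]1OC` against the two reactants. C3-C1 forms and C8-C7 forms. C3-C5 drops to a single bond, C9-C8 drops to a single bond, and C1-C7 drops to a single bond. C5-C9 rises to a double bond. That is the whole step as drawn.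

How high is the climb to this saddle point? You need a convention before any number means something: energies are given in electronic energy at B3LYP-D3(BJ)/def2-SVP in the gas phase, unless something else is named, and a barrier is counted from the separated molecules. The saddle point and the minima on both sides were optimised at B3LYP-D3(BJ)/def2-SVP, and there the calculation finds a barrier of 15.5 kcal/mol in electronic energy above the separated molecules at B3LYP-D3(BJ)/def2-SVP in the gas phase. What lies on the far side? For the product you get a reaction energy of -36.1 kcal/mol in electronic energy between the separate, relaxed molecules of the two sides at B3LYP-D3(BJ)/def2-SVP in the gas phase.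

What does the number look like elsewhere? Every other level is a single point on those same optimised geometries. Take the basis set of the geometry and leave the dispersion term out: the result is a barrier of 26.6 kcal/mol in electronic energy above the separated molecules at B3LYP/def2-SVP//B3LYP-D3(BJ)/def2-SVP in the gas phase, along with a reaction energy of -27.5 kcal/mol in electronic energy between the separate, relaxed molecules of the two sides at B3LYP/def2-SVP//B3LYP-D3(BJ)/def2-SVP in the gas phase. What is the share of that term? Computed directly, at B3LYP-D3(BJ)/def2-SVP, in electronic energy, the D3(BJ) dispersion term lowers the barrier, counted from the separated molecules, by 11.1 kcal/mol.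

Next keep the dispersion term and take the other basis set. You now read a barrier of 15.5 kcal/mol in electronic energy above the separated molecules at B3LYP-D3(BJ)/6-31G(d)//B3LYP-D3(BJ)/def2-SVP in the gas phase, and beside it a reaction energy of -36.4 kcal/mol in electronic energy between the separate, relaxed molecules of the two sides at B3LYP-D3(BJ)/6-31G(d)//B3LYP-D3(BJ)/def2-SVP in the gas phase. And the shift against the geometry's own level? Here going from B3LYP-D3(BJ)/def2-SVP to B3LYP-D3(BJ)/6-31G(d)//B3LYP-D3(BJ)/def2-SVP, in electronic energy in the gas phase, moves the barrier, counted from the separated molecules, by 0.0 kcal/mol, which counts as about the same.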